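`C[C:2]#[N+:8][CH2-:6].C[C:7](C)=[N:9]c1ccco1`

One thing differs between these two reactions: where the furan ring is attached to N9. In the 2-furyl member N9 is bonded to the ring carbon that carries the oxygen. In the 3-furyl member N9 is bonded to a ring carbon one atom away from the oxygen. The two imines are `CC(C)=Nc1ccco1` and `CC(C)=Nc1ccoc1`, and both meet the same partner, `[CH2-][N+]#CC`. I write out both reactions: `C[C:2]#[N+:8][CH2-:6].C[C:7](C)=[N:9]c1ccco1>>C[C:2]1=[N:8][CH2:6][N:9](c2ccco2)[C:7]1(C)C` and `C[C:2]#[N+:8][CH2-:6].C[C:7](C)=[N:9]c1ccoc1>>C[C:2]1=[N:8][CH2:6][N:9](c2ccoc2)[C:7]1(C)C`. Reading the labels, I see two bonds form, C2-C7 and C6-N9. The product `C[C:2]1=[N:8][CH2:6][N:9](c2ccco2)[C:7]1(C)C` holds a five-membered ring. The varied group sits directly on N9, an atom that gains a bond. What happens to the barrier? What happens to each new bond at the transition state?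

Energies come next, and I fix their terms now: unless something else is named, barriers are counted from the separated molecules and given in electronic energy, in the gas phase, at ωB97M-V/def2-TZVP//B3LYP-D3(BJ)/def2-SVP. In the calculation, from the 2-furyl member to the 3-furyl member the barrier in electronic energy above the separated molecules at ωB97M-V/def2-TZVP//B3LYP-D3(BJ)/def2-SVP in the gas phase goes up by 1.7 kcal/mol, from 4.3 kcal/mol to 6.0 kcal/mol.

I stay with the atom that was changed. The group stands on N9. The bond to look at now is C6-N9. What is its length at each transition state? C6-N9 at the transition state of the 2-furyl member, 2.67 Å, is longer than that bond at the transition state of the 3-furyl member, 2.47 Å. Now I turn to the other new bond, C2-C7, between the carbon of the partner and the imine carbon. C2-C7 at the transition state of the 3-furyl member, 2.21 Å, is longer than that bond at the transition state of the 2-furyl member, 2.12 Å.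

Both lengths are in hand, and I go on to progress. I define my measure: the bond orders are of Wiberg's kind, in the IAO basis, at B3LYP-D3(BJ)/def2-SVP. For the pair, the two members are about the same in the share of its change in bond order that C2-C7 has made and the share of its change in bond order that C6-N9 has made, all at the transition state. Which bond has come further in the 2-furyl member? At the transition state of the 2-furyl member, C2-C7 is further along than C6-N9. Where on the path do the two saddle points sit? The transition state is early in both members. Where does the step end? I compare the product side: the reaction energy in electronic energy between the separate, relaxed molecules of the two sides at ωB97M-V/def2-TZVP//B3LYP-D3(BJ)/def2-SVP in the gas phase for the 2-furyl member, -68.3 kcal/mol, and that for the 3-furyl member, -67.8 kcal/mol, are about the same.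

Does the C6-N9 distance at the transition state go along with the barrier here?

In this pair the lower barrier in electronic energy above the separated molecules at ωB97M-V/def2-TZVP//B3LYP-D3(BJ)/def2-SVP in the gas phase goes with the longer C6-N9 distance at the transition state.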